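The forecaster looked at `C[C:8](=[NH:9])[O:2][CH2:4]/[CH:3]=[CH:7]/c1ccc(C#N)cc1>>C[C:8]([NH:9][C@H:7](c1ccc(C#N)cc1)[CH:3]=[CH2:4])=[O:2]` and thought at once of an imidate that should end as an amide.

The step drawn here, read from left to right, is a [3,3]-sigmatropic rearrangement of an allylic imidate to an amide (the Overman type).

I read the drawing for myself. N9-C7 forms. O2-C4 breaks. C8-O2 rises to a double bond and N9-C8 drops to a single bond. C4-C3 rises to a double bond and C3-C7 drops to a single bond. C7 bears the ring with the cyano group on both sides of the arrow.

Now the reasoning from the structures. The forecaster reasoned that the change from imidate to amide would make the step strongly exothermic. It reasoned that this would push the transition state toward the reactant side. The forecaster argued that conjugation of the alkene with the cyanophenyl ring would be partly sacrificed at C7. It thought the aryl group would still shave a little off the barrier. The forecaster guessed one figure for the barrier along these lines.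

The two bonds came next. The forecaster reasoned that O2-C4 would be the weaker and more polarized of the two. It expected O2-C4 to be further advanced in breaking than N9-C7 in forming. The forecaster guessed one length for each of them. It expected the two partial bonds to be of comparable extension. The forecaster concluded that the transition state would be central despite the exothermic change.

I turn to the calculation. What shape does the saddle point take? The reacting atoms O2, C8, N9, C7, C3 and C4 form a ring of six atoms, and they lie roughly as in the chair form of cyclohexane.

How high is the climb? Here the level is ωB97M-V/def2-TZVP//B3LYP-D3(BJ)/def2-SVP in the gas phase, energies are told in electronic energy with zero-point energy and a barrier is measured from the reactant at its lowest located minimum, save where something else is named. The calculation gives a barrier of 40.3 kcal/mol above the reactant at its lowest located minimum, in electronic energy with zero-point energy at ωB97M-V/def2-TZVP//B3LYP-D3(BJ)/def2-SVP in the gas phase. The blind forecast of 29.0 kcal/mol for the barrier in electronic energy with zero-point energy above the reactant at its lowest located minimum at ωB97M-V/def2-TZVP//B3LYP-D3(BJ)/def2-SVP in the gas phase was 11.3 kcal/mol too low.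

I take the two ends of the path next. The step as drawn comes out with a -13.6 kcal/mol reaction energy between the reactant and the product, each at its lowest located minimum, in electronic energy with zero-point energy at ωB97M-V/def2-TZVP//B3LYP-D3(BJ)/def2-SVP in the gas phase.

Now the breaking bond. The optimised reactant has O2-C4 measuring 1.44 Å at the reactant end of the path. The saddle point has O2-C4 measuring 1.98 Å at the transition state. The forecast of 2.05 Å for O2-C4 was 0.07 Å too long, which counts as a hit.

Now the new bond. The optimised product has N9-C7 measuring 1.47 Å at the product end of the path. The saddle point has N9-C7 measuring 2.15 Å at the transition state. The forecast of 2.15 Å for N9-C7 was exactly right, which counts as a hit.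

I want a measure for atoms and bonds as well. Bond orders are Wiberg bond orders in the IAO basis and charges are IAO charges, at B3LYP-D3(BJ)/def2-SVP.

I go round the atoms one at a time. The nitrogen has a charge of -0.52 e on N9 at the reactant end of the path and a charge of -0.47 e on N9 at the transition state. The oxygen has a charge of -0.34 e on O2 at the reactant end of the path and a charge of -0.45 e on O2 at the transition state. The carbon that loses the oxygen has a charge of -0.04 e on C4 at the reactant end of the path and a charge of -0.10 e on C4 at the transition state. The carbon that takes the nitrogen has a charge of -0.14 e on C7 at the reactant end of the path and a charge of -0.01 e on C7 at the transition state.

How far have the bonds come? The two drawn changes stand at an N9-C7 bond order of 0.33 and an O2-C4 bond order of 0.37. Around the amide end of the ring I find a C8-O2 bond order of 1.38 and an N9-C8 bond order of 1.50. Along the three carbons I find a C4-C3 bond order of 1.45 and a C3-C7 bond order of 1.42.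

I put these on a scale from one end of the path to the other. N9-C7 has made 34% of its change in bond order. O2-C4 has made 59% of its change in bond order. The two forming and breaking bonds have made 47% of their change in bond order on average.

Where does that place the saddle point? The blind forecast that the transition state would be central holds: the transition state is central.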